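Which bonds change in the step `C[C:3]#[N+:8][CH2-:4].COB(OC)[C:7]#[CH:9]>>COB(OC)[C:7]1=[CH:9][C:3](C)=[N:8][CH2:4]1`, and how high is its barrier?

In `[CH2-:4][N+:8]#[C:3]C`, C3 carries a methyl group and is triply bonded to the positively charged N8, and N8 carries the negatively charged methylene end C4. In `[CH:9]#[C:7]B(OC)OC`, C7 carries a boron atom with two methoxy groups and is triply bonded to C9, which carries one hydrogen. As drawn, from left to right, this step is a 1,3-dipolar cycloaddition of a nitrile ylide to an alkyne. Two bonds form in it: C3-C9 joins the methyl-bearing carbon of the ylide to the hydrogen-bearing carbon of the alkyne, and C4-C7 joins the methylene end to the boron-bearing carbon. C3-N8 drops to a double bond, and C9-C7 drops to a double bond. The product `COB(OC)[C:7]1=[CH:9][C:3](C)=[N:8][CH2:4]1` has a new five-membered ring with one nitrogen, the formal charges on N8 and C4 are gone, and C4 is now a neutral ring methylene.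

Electronic energies in the gas phase, barriers from the complex of the two partners; both levels on geometries from B3LYP-D3(BJ)/def2-SVP. -1.7 kcal/mol: by so much this step's barrier moves from B3LYP/def2-SVP, 6.0 kcal/mol, to B3LYP-D3(BJ)/def2-SVP, 4.3 kcal/mol. Eight of ten of the 42 steps of its class computed alike show a move between -2.8 kcal/mol and -0.5 kcal/mol, with a median of -1.7 kcal/mol: this step lies inside that span. The barrier at B3LYP-D3(BJ)/def2-SVP of a next step computed alike is estimated by its barrier at B3LYP/def2-SVP with the class's median added, give or take 1.2 kcal/mol: in the class itself that held for eight of ten or more of the steps. Left as it stands, this step's 6.0 kcal/mol at B3LYP/def2-SVP lies 1.7 kcal/mol from its barrier at B3LYP-D3(BJ)/def2-SVP; adding the median gives 4.3 kcal/mol and leaves 0.0 kcal/mol: within the allowance. The 42 steps counted include this step.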